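`C[C@@H:8]1[CH:6]=[C:5](F)[CH2:1][S:7]1(=O)=O>>C/[CH:8]=[CH:6]/[C:5](F)=[CH2:1].O=[S:7]=O`

`C[C@H:8]1[CH:6]=[C:5](C2CCC2)[CH2:1][S:7]1(=O)=O>>C/[CH:8]=[CH:6]/[C:5](C1CCC1)=[CH2:1].O=[S:7]=O`

The pair shown is made of two reactions of a single class: from left to right as drawn, a cheletropic loss of sulfur dioxide from a 3-sulfolene to a diene each time.

Same core in the fluoro member and the cyclobutyl member: the left-hand side is one molecule, a five-membered ring of one sulfur and four carbons, with two oxygens on the sulfur. Ring order: S7, C1, C5, C6, C8, back to S7, with a methyl group on C8. The right-hand side is two molecules: sulfur dioxide, which is S7 with its two oxygens, and an open chain running C1, C5, C6, C8.

Bond changes, identical for both: C8-S7 is lost and C1-S7 is lost, so the ring is gone and S7 has no bond to carbon on the right-hand side. C8-C6 rises to a double bond, C5-C1 rises to a double bond, and C6-C5 drops to a single bond. No pair of atoms unbonded on the left-hand side is bonded on the right-hand side.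

The one change of group is on C5: a fluorine in the fluoro member, a cyclobutyl ring joined through one of its carbons in the cyclobutyl member. On both sides of each reaction the group sits directly on C5, an atom whose bonds change. On the left-hand side C5 is the ring carbon between C1 and C6; on the right-hand side it is an inner carbon of the chain. C5 is next to C1 and two bonds from C8, and it has no bond to S7.

Which member has the lower, that is the more negative, reaction energy is said only for differences above 1.0 kcal/mol; reactants and products keep the structures optimised at B3LYP-D3(BJ)/def2-SVP, where their harmonic frequencies are computed as well; the reaction energies compared come from the single level B3LYP-D3(BJ)/def2-SVP, for the gas phase; both reaction energies are defined alike: the difference between the separate, relaxed molecules of the two sides, with the left-hand side subtracted; the conditions behind a free energy are an ideal gas at 1 atm for each molecule, and 298.15 K; both reactions split one molecule into two; the entropy gained with the new free motion enters only the free energy, with a minus sign.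

In electronic energy the fluoro member shows a reaction energy of 3.5 kcal/mol, the cyclobutyl member one of 10.0 kcal/mol; the fluoro member's reaction energy is the lower of the two, by 6.5 kcal/mol.

For the reaction energy in free energy the calculation returns -13.3 kcal/mol for the fluoro member and -6.4 kcal/mol for the cyclobutyl member; the two differ by 6.9 kcal/mol, with the fluoro member the lower.

Subtracting the fluoro member's reaction energy from the cyclobutyl member's gives the energy of a formal exchange: the cyclobutyl member's reaction forwards, the fluoro member's backwards.

From electronic energy to free energy, -16.8 kcal/mol is the shift of the fluoro member's reaction energy and -16.4 kcal/mol that of the cyclobutyl member's; with its sign, the difference is +6.5 kcal/mol before and +6.9 kcal/mol after the change, 0.4 kcal/mol apart.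

From 285 reactions of this class 365 pairs were formed and counted: signs aside, the median is 16.4 kcal/mol for a reaction energy's shift and 0.4 kcal/mol for a difference's change, and 0.8 kcal/mol bounds the change in eight pairs out of ten; 269 pairs can be ranked in electronic energy, and in free energy the ranking is unchanged in 248, reversed in none and lost, as too close, in 21; this pair was itself counted.

For one more pair from the class, carry the difference in electronic energy over unchanged; eight times out of ten the difference in free energy lies within 0.8 kcal/mol of that; of the 269 ranked pairs the ranking survives in 248; single reaction energies are shifted at least twice as much, 16.4 kcal/mol against 0.4 kcal/mol in the median; what is measured is the change of the kind of energy, not the error of the harmonic treatment.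

In this pair the difference changes by 0.4 kcal/mol, within the rule's 0.8 kcal/mol; and the fluoro member keeps the lower reaction energy from electronic energy to free energy.

How often such an estimate holds was counted on some computed cases of the class; for further cases it may hold less often.

On the same geometries the more reliable ωB97M-V/def2-TZVP gives electronic reaction energies of +13.1 kcal/mol for the fluoro member and +18.8 kcal/mol for the cyclobutyl member. In free energy that makes +2.4 kcal/mol for the cyclobutyl member, which is uphill, not downhill.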